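`C[O:8][CH2:7][C@@:9]1(C)O[CH2:4]1`

Read from the drawing, C9 carries a methyl group, the ring oxygen, the ring methylene C4 and the methylene C7. C7 in turn carries the methoxy oxygen O8, and O8 carries a methyl group. C4 and C9 are thus the two carbons of an epoxide, with the ether side chain on C9. The reaction as drawn is `C[O:8][CH2:7][C@@:9]1(C)O[CH2:4]1>>C[O:8][C@@:9]1(C)O[CH2:4][CH2:7]1`. The three-membered ring of the reactant gives way to a four-membered ring in the product, and that ring holds one oxygen. C4-C7 forms and C9-O8 forms, while C9-C4 breaks and C7-O8 breaks. The reacting atoms form a ring of four atoms at the transition state.

The forecaster reasoned that a closed four-center exchange with no pi system to carry the electrons would be costly. It thought that the charge separation would add to that cost. The forecaster reasoned that the lone pairs of O8 would make it lean toward C9 as the weak C9-C4 bond stretched. It thought that the ring oxygen and the methyl group would make C9 the carbon best able to accept partial positive character. The forecaster expected C4 to swing over to C7 and expel O8 only once O8 had a substantial bond to C9. C9-O8 should therefore run ahead of C4-C7. The path should then pass through one transition state in two recognisable stages, first oxygen-assisted opening of C9-C4 and then carbon displacement at C7. The forecaster reasoned that the two ends would lie close in energy, and it concluded that the transition state should sit near the middle of the path.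

What follows is electronic energy at B3LYP-D3(BJ)/def2-SVP in the gas phase wherever nothing else is named, with each barrier counted from the minimum at the reactant end of the path. Also, the bond orders are of Wiberg's kind, in the IAO basis. The atoms to follow are C4, C7, C9 and O8. At 1% of the stretch of the path in which the bonds change the electronic energy at B3LYP-D3(BJ)/def2-SVP in the gas phase is 37.3 kcal/mol above the minimum at the reactant end of the path, with C4-C7 at 2.51 Å (bond order 0.02), C9-O8 at 2.32 Å (0.03), C9-C4 at 1.72 Å (0.86), C7-O8 at 1.50 Å (0.90).

Where does the transition state lie? The transition state lies at 44% of the stretch of the path in which the bonds change. The blind forecast that the transition state would be central holds: the four forming and breaking bonds have made 52% of their change in bond order at the transition state, on average: by that measure (under 40% early, over 60% late) it is central; where it lies on the way, in per cent of the stretch, is another measure.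

How high is this saddle point? The climb comes out as a 99.5 kcal/mol barrier in electronic energy above the minimum at the reactant end of the path at ωB97M-V/def2-TZVP//B3LYP-D3(BJ)/def2-SVP in the gas phase. Beside it stands a 92.8 kcal/mol barrier in electronic energy above the minimum at the reactant end of the path at B3LYP-D3(BJ)/def2-SVP in the gas phase. The blind forecast of 60.0 kcal/mol for the barrier in electronic energy above the minimum at the reactant end of the path at B3LYP-D3(BJ)/def2-SVP in the gas phase was 32.8 kcal/mol too low.

Do the four bonds change together or one after the other? Along the path C9-C4 changes before C4-C7. Along the path C9-O8 lags behind C7-O8. Next comes the pair C4-C7 and C9-O8. The blind forecast that C9-O8 would change before C4-C7 along the path has the numbers leaning against it: beyond the transition state they put C4-C7 ahead, though not by enough on every measure for a firm call. The forecast that the path would run in two stages does not hold: the path has a single stage.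

Beyond the transition state the bond to look at is C9-O8. At 75% of the stretch of the path in which the bonds change the electronic energy at B3LYP-D3(BJ)/def2-SVP in the gas phase is 61.0 kcal/mol above the minimum at the reactant end of the path, with C4-C7 at 1.79 Å (bond order 0.91), C9-O8 at 1.95 Å (0.61), C9-C4 at 2.05 Å (0.03), C7-O8 at 2.29 Å (0.04). At 75% of that stretch the path is not yet at its end: the energy there lies 72.2 kcal/mol above the minimum at the product end of the path. The calculation gives a -11.2 kcal/mol reaction energy in electronic energy between the minima at the two ends of the path at B3LYP-D3(BJ)/def2-SVP in the gas phase. At this level the two ends lie further apart in energy than the forecaster expected, with the product end lower.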